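`CC[C:5](CC)([CH2:1]C(C)=O)[S@:7](C)=[O:3]`

Two ethyl groups and a methylsulfinyl group sit on C5, and an acetyl group and H1 sit on the adjacent C1, in the reaction as drawn: `CC[C:5](CC)([CH2:1]C(C)=O)[S@:7](C)=[O:3]>>CC[C:5](CC)=[CH:1]C(C)=O.C[S:7][OH:3]`. The step drawn here, read from left to right, is a sulfoxide syn elimination. The left side holds a single molecule, `CC[C:5](CC)([CH2:1]C(C)=O)[S@:7](C)=[O:3]`, a ketone in which the sulfoxide sulfur S7 is drawn with a defined configuration and carries the oxygen O3. The right side holds two molecules. One is the unsaturated ketone `CC[C:5](=[CH:1]C(C)=O)CC`, which contains C1 and C5 and the whole carbon skeleton of the reactant apart from the methyl group on sulfur. The other is methanesulfenic acid, `C[S:7][OH:3]`, which contains S7, O3 and H1. Two bonds of the reactant are gone on the product side: C5-S7, which joined the sulfur to the skeleton, and C1-H1. One new bond stands there, H1-O3, and it makes the oxygen of the sulfoxide the oxygen of a hydroxyl group. C1-C5 rises to a double bond, and this double bond stands next to the carbonyl group of the acetyl substituent. The link between sulfur and oxygen is drawn double in the reactant and single in the acid.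

Each reaction energy is the difference between the separate, relaxed molecules of the two sides: what the product side has, less what the reactant side has; the level is B3LYP-D3(BJ)/def2-SVP in the gas phase, for geometries and harmonic frequencies too; throughout this class one molecule becomes two; 298.15 K, every species an ideal gas at 1 atm. The electronic reaction energy of this step, 8.7 kcal/mol, becomes -8.3 kcal/mol in free energy: the correction amounts to -17.0 kcal/mol. By itself the entropy term is -15.1 kcal/mol: each of the two products has translation and rotation of its own, where the one reactant had a single share; the remaining -1.9 kcal/mol of the correction comes from zero-point energy and thermal enthalpy. Over 8,144 computed steps of every class in which one molecule becomes two (up to 24 non-hydrogen atoms), the median of the corrections is -15.1 kcal/mol and four in five fall between -17.1 kcal/mol and -13.3 kcal/mol; for a similar step of a class not counted here: take 15.1 kcal/mol off its electronic reaction energy; margin 2.0 kcal/mol. The margin is too narrow for some kinds of splitting, though, which take off about 18 kcal/mol. In this class by itself 93 steps are counted: a median correction of -15.5 kcal/mol, with four in five from -17.1 kcal/mol to -14.4 kcal/mol; this step lies inside that range. To estimate the reaction energy in free energy of a further step of this class, take 15.5 kcal/mol off its electronic reaction energy and allow 1.6 kcal/mol, as far as that range reaches from the median; a margin here is on the correction alone, not on the reaction energy's own accuracy. For this step the count of molecules alone leads to -6.4 kcal/mol, the calculation to -8.3 kcal/mol: a gap of 1.9 kcal/mol, inside the count's margin of 2.0 kcal/mol. The class's rule on this step: 8.7 kcal/mol less 15.5 kcal/mol gives -6.8 kcal/mol, 1.5 kcal/mol from the computed -8.3 kcal/mol, inside the class's margin of 1.6 kcal/mol; on this step the class's rule is the closer of the two.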